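`COC(=O)[C:2]1=[C:8](Oc2ccccc2)[O:9][C:10](=[O:5])[C:4]1=[O:6]`

The bonds that have to break are O9-C10 and C10-C4, as the drawn reaction shows: `COC(=O)[C:2]1=[C:8](Oc2ccccc2)[O:9][C:10](=[O:5])[C:4]1=[O:6]>>COC(=O)[C:2]([C:8](Oc1ccccc1)=[O:9])=[C:4]=[O:6].[C-:10]#[O+:5]`. As drawn, from left to right, this step is a loss of carbon monoxide from a furan-2,3-dione to an alpha-oxoketene. Both bonds belong to the five-membered ring of the reactant, whose atoms run C2, C8, O9, C10, C4 and back to C2. The two bonds meet at C10, the ring carbon that carries O5 as a carbonyl oxygen. Cutting both frees C10 and O5 as carbon monoxide, `[C-]#[O+]`. What stays behind, `COC(=O)[C:2](=[C:4]=[O:6])[C:8](=[O:9])Oc1ccccc1`, has lost the five-membered ring and keeps the phenyl ring. C2 keeps the ester group, the phenoxy group stays on C8, and O6 stays on C4. The drawing also raises C10-O5 to a triple bond and rearranges the remaining ring bonds: O9-C8 rises to a double bond, C2-C8 drops to a single bond, and C4-C2 rises to a double bond. C2, C4 and O6 thereby form the ketene unit, while C8 and O9 become the carbonyl group of a second ester on C2. The drawing names only the two ends of the path; what lies between has to come from the calculation.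

By bond order is meant the Wiberg bond order in the IAO basis. Energies are given in electronic energy at B3LYP-D3(BJ)/def2-SVP in the gas phase, unless something else is named, and a barrier is counted from the minimum at the reactant end of the path. The path runs in one stage. C10 holds both breaking bonds, and its distances to O9 and C4 are the ones to watch. 25% into the stretch of the path in which the bonds change, the electronic energy at B3LYP-D3(BJ)/def2-SVP in the gas phase stands at 15.2 kcal/mol above the minimum at the reactant end of the path; O9-C10 is 1.87 Å long (bond order 0.42), C10-C4 is 1.74 Å long (0.70). Do O9-C10 and C10-C4 break together or one after the other? Along the path C10-C4 lags behind O9-C10. O9-C10 reaches half of its change at 23% of the stretch of the path in which the bonds change, and C10-C4 reaches half of its change at 44% of that stretch. Where does the transition state lie? The transition state lies at 46% of that stretch. How far have O9-C10 and C10-C4 stretched there? 46% into the stretch of the path in which the bonds change, the electronic energy at B3LYP-D3(BJ)/def2-SVP in the gas phase stands at 19.6 kcal/mol above the minimum at the reactant end of the path; O9-C10 is 2.08 Å long (bond order 0.23), C10-C4 is 2.02 Å long (0.40). At the transition state, C10-C4 is less advanced than O9-C10. Judged by how far the bond changes have come, the transition state is late. How high is the barrier of this step? The climb comes out as a barrier in electronic energy above the minimum at the reactant end of the path at B3LYP-D3(BJ)/def2-SVP in the gas phase that comes to 19.6 kcal/mol. Beside it stands a barrier in electronic energy above the minimum at the reactant end of the path at ωB97M-V/def2-TZVP//B3LYP-D3(BJ)/def2-SVP in the gas phase that comes to 19.7 kcal/mol.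

The next point again shows O9-C10 and C10-C4. 74% into the stretch of the path in which the bonds change, the electronic energy at B3LYP-D3(BJ)/def2-SVP in the gas phase stands at 16.7 kcal/mol above the minimum at the reactant end of the path; O9-C10 is 2.32 Å long (bond order 0.10), C10-C4 is 2.39 Å long (0.14). The point at 74% of that stretch is not the path's end: its energy stands 10.7 kcal/mol above the minimum at the product end of the path. The step comes with a 6.0 kcal/mol reaction energy in electronic energy between the minima at the two ends of the path at B3LYP-D3(BJ)/def2-SVP in the gas phase.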